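`N[C:2](=[CH:3][NH:6][CH2:10][OH:1])[NH2:4]`

Let us trace the ring on the board: at the saddle point the reacting atoms close a ring of seven, and we can walk around it atom by atom. We start at O1, go to C10, on to N6, then C3, C2 and N4, and H4 brings us back to O1. The whole step reads `N[C:2](=[CH:3][NH:6][CH2:10][OH:1])[NH2:4]>>[NH2+]=[C:2](/[CH:3]=[NH+:6]/[CH2-:10])[NH-:4].[OH2:1]`.

What do the drawn structures tell us? In the reactant `N[C:2](=[CH:3][NH:6][CH2:10][OH:1])[NH2:4]` the hydroxyl oxygen O1 sits on the methylene carbon C10, and C10 hangs on N6. At the other end of the chain, C2 carries two amino groups, and one of them, N4, holds H4. On the product side we find water, `[OH2:1]`, and the open chain `[NH2+]=[C:2](/[CH:3]=[NH+:6]/[CH2-:10])[NH-:4]`, drawn with formal charges on both of its ends. So the bookkeeping is plain. O1-H4 forms. C10-O1 breaks. N4-H4 breaks. The bond C2-C3 is drawn double on the left and drops to a single bond on the right, while C3-N6 and the bond from C2 to the unlabelled amino nitrogen, both drawn single on the left, rise to double bonds. Water leaves, and its second hydrogen comes from the far end of the same molecule.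

The saddle point and the minima on both sides of it are optimised at B3LYP-D3(BJ)/def2-SVP; every other level we write down is a single point on those structures. Before any energy goes on the board we fix the convention: unless something else is named, an energy here is an electronic energy at B3LYP-D3(BJ)/def2-SVP in the gas phase, and a barrier is counted from the minimum at the reactant end of the path.

Now the questions. How much does the barrier move when we keep these structures and change only the level? Which way does each change go? We take the levels in the order of their names, and we tell the shifts before the barriers.

We begin by leaving out the dispersion term: in electronic energy in the gas phase, the change from B3LYP-D3(BJ)/def2-SVP to B3LYP/def2-SVP//B3LYP-D3(BJ)/def2-SVP moves the barrier, counted from the minimum at the reactant end of the path, by 0.7 kcal/mol, which counts as about the same. Next on the board, in electronic energy in the gas phase, the change from B3LYP-D3(BJ)/def2-SVP to M06-2X/def2-TZVP//B3LYP-D3(BJ)/def2-SVP raises the barrier, counted from the minimum at the reactant end of the path, by 2.5 kcal/mol. For the third level, in electronic energy in the gas phase, the change from B3LYP-D3(BJ)/def2-SVP to ωB97M-V/def2-TZVP//B3LYP-D3(BJ)/def2-SVP raises the barrier, counted from the minimum at the reactant end of the path, by 1.7 kcal/mol.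

How high is the climb itself in each case? In that same order of levels, keeping the structures of the saddle point and of the minima on both sides as B3LYP-D3(BJ)/def2-SVP gave them, the barrier in electronic energy above the minimum at the reactant end of the path in the gas phase is 35.2 kcal/mol at B3LYP-D3(BJ)/def2-SVP, 36.0 kcal/mol at B3LYP/def2-SVP, 37.8 kcal/mol at M06-2X/def2-TZVP and 36.9 kcal/mol at ωB97M-V/def2-TZVP.

And where does the path end, with water set free beside the charged chain? At the geometry's own level the calculation gives a 5.5 kcal/mol reaction energy in electronic energy between the minima at the two ends of the path at B3LYP-D3(BJ)/def2-SVP in the gas phase. Going down our list, it gives a 5.2 kcal/mol reaction energy in electronic energy between the minima at the two ends of the path at B3LYP/def2-SVP//B3LYP-D3(BJ)/def2-SVP in the gas phase. Then comes a 12.8 kcal/mol reaction energy in electronic energy between the minima at the two ends of the path at M06-2X/def2-TZVP//B3LYP-D3(BJ)/def2-SVP in the gas phase. For the remaining entry the calculation gives a 13.7 kcal/mol reaction energy in electronic energy between the minima at the two ends of the path at ωB97M-V/def2-TZVP//B3LYP-D3(BJ)/def2-SVP in the gas phase.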